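`[H]/[N:11]=[C:2](\C)[NH:12][NH:10][CH:13](C)C>>C[C:13](C)=[NH:10].[H]/[N:12]=[C:2](\C)[NH2:11]` is the first reaction, and `C=[C:8](C)[O:3][N:6](O)[NH2:5]>>C=[C:8](C)[NH2:5].O[N:6]=[O:3]` is the second reaction. Each drawing carries named atoms, and those atoms are the place to begin. In the reactant of the first reaction, C2 is a carbon that bears a methyl group, a double bond to N11 and a single bond to N12. N11 is an imine nitrogen with one hydrogen of its own. N12 and N10 are neighbouring nitrogens of a hydrazine unit, each with one hydrogen; N12 is attached to C2 and N10 to C13. C13 is the methine carbon of an isopropyl group: it bears two methyl groups, N10 and the named hydrogen H13. In the reactant of the second reaction, C8 is the substituted carbon of an isopropenyl group: it bears a methylene end through a double bond, a methyl group and O3. O3 is an oxygen that links C8 to N6. N6 is a nitrogen with three single bonds, to O3, to a hydroxyl group and to N5. N5 is the nitrogen of an amino group, with two hydrogens.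

Read along its backbone, the reactant of the first reaction is an open chain: the isopropyl group, then N10, N12, C2 and N11. H13 stands at one end of that line and N11 at the other, and the atoms between them are the ones that change. Two bonds break in it: H13-C13 breaks and N12-N10 breaks. One bond forms: N11-H13 forms, so H13 passes from carbon to nitrogen. Three other bonds change their order: C13-N10 rises to a double bond, C2-N12 rises to a double bond and C2-N11 drops to a single bond. At the transition state the reacting atoms form a ring of six atoms: H13, C13, N10, N12, C2 and N11. What is there at the end that was not there at the start is a pair of molecules. C13 and N10 leave as the imine of acetone, with its two methyl groups and its hydrogen on N10 in place. C2, N11 and N12 leave as acetamidine, in which the two nitrogens on C2 have exchanged roles: N12 is now the imine nitrogen and N11 the amino nitrogen, with H13 among its two hydrogens.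

In the second reaction two bonds break as well: C8-O3 breaks and N6-N5 breaks. One bond forms: C8-N5 forms, so the amino group passes from N6 to C8 and takes the place of O3. N6-O3 rises to a double bond. At the transition state the reacting atoms form a ring of four atoms: C8, O3, N6 and N5. The methylene end and the methyl group stay on C8, and the hydroxyl group stays on N6. Two new molecules stand at the end: isopropenylamine, with N5 on C8, and nitrous acid, with N6 bonded to O3 and to the hydroxyl group.

Each reaction starts from one molecule and ends with two, each cuts a nitrogen-nitrogen bond, and each has one bond forming and two breaking. Each also goes from one double bond in the reactant to two double bonds across the products: in the first reaction both are carbon-nitrogen double bonds, in the second reaction a carbon-carbon double bond is kept and a nitrogen-oxygen double bond is new. They part in what travels. In the first reaction a lone hydrogen moves between heavy atoms and the chain comes apart at the hydrazine unit; in the second reaction a whole amino group moves from nitrogen to carbon. The elements differ too: the reactant of the first reaction has five carbons and three nitrogens and bears no oxygen, that of the second reaction three carbons, two nitrogens and two oxygens. Bonds to hydrogen can be counted off the same drawings. The reactant of the first reaction has six on the two methyl groups of the isopropyl group, three on the methyl group at C2, one on C13 and one on each of N10, N12 and N11, thirteen in all. The reactant of the second reaction has two on the methylene end, three on the methyl group, two on N5 and one on the hydroxyl oxygen, eight in all.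

Side by side, in the first reaction a hydrogen is among the atoms whose bonds form or break, in the second reaction none is; both start from one molecule and end as more than one; the two are paired because their electronic barriers lie within 5.0 kcal/mol, their heavy atoms within three, they share no molecule and are not of one class.

The level is ωB97M-V/def2-TZVP on geometries from B3LYP-D3(BJ)/def2-SVP in the gas phase throughout; each barrier is counted from the minimum at the reactant end of the path. Temperature 298.15 K; zero-point and thermal terms from a frequency calculation at B3LYP-D3(BJ)/def2-SVP. From electronic energy to free energy, the first reaction's barrier in kcal/mol reads 53.3 (electronic energy), 48.8 (zero-point energy added), 48.7 (enthalpy), 49.7 (free energy, harmonic, 1 atm), 49.1 (free energy, low modes after Grimme, 1 M). For the second reaction, in kcal/mol: 53.2 in electronic energy, 51.4 with zero-point energy, 51.3 as an enthalpy, 51.8 as a free energy (harmonic, 1 atm), 51.6 as a free energy (low modes after Grimme, 1 M).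

On the left of each drawing stands one molecule alone. A move of the standard state from 1 atm to 1 M changes neither free-energy barrier: one species goes in and one saddle point comes out in each reaction. Apart from the standard state, the last step moves the first reaction's barrier by -0.6 and the second's by -0.2 kcal/mol: the low modes' treatment after Grimme.

The two barriers, within 1.0 kcal/mol of each other in electronic energy, lie 2.5 kcal/mol apart in free energy (low modes after Grimme, 1 M), the second reaction's the higher. Zero-point energy gives -2.7, the step to enthalpy 0.0, the step to free energy +0.5 and the last step -0.4 kcal/mol to the first reaction's barrier less the second's: in sum -2.6 kcal/mol, from +0.1 kcal/mol in electronic energy to -2.5 kcal/mol in free energy (low modes after Grimme, 1 M); a plus raises the first reaction's barrier against the second's. The largest of the four parts is that of zero-point energy; that step leads in 81 of every 100 pairs of this kind (a hydrogen at the changing bonds in one reaction alone; both from one molecule to more than one) drawn as this one is, computed alike, in which one step leads at all. Zero-point energy shifts the first reaction's barrier by -4.5 and the second reaction's by -1.8 kcal/mol; 2.7 kcal/mol lies between the two steps, and the lower one is the first reaction's.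

H13-C13 sits on the isopropyl group, at the end of the chain opposite N11. Above 2,500 cm-1 the first reaction has thirteen modes in the reactant and twelve at the saddle point, the second eight and eight; in both the first count equals the number of bonds to hydrogen atoms; H13-C13, the one bond to hydrogen that breaks in the first reaction, stands beside one such mode that is missing at its saddle point; the second reaction has no bond to hydrogen that breaks and keeps every such mode. Both drawings carry methyl groups and hydrogens on nitrogen; with those bonds to hydrogen on one side and everything else on the other, the modes above 2,500 cm-1 move the first reaction's barrier by -4.6 and the second's by -0.3 kcal/mol: the first reaction's part is the lower by 4.3 kcal/mol; all other modes together move the first's by +0.1 and the second's by -1.5 kcal/mol. The first reaction passes a hydrogen from carbon to nitrogen and the second reaction passes an amino group from nitrogen to carbon; in this pair, as in 82 of 100 of its kind, the lower zero-point step is that of the reaction with a hydrogen among the atoms whose bonds form or break; here every pair of the kind is counted, whichever step leads, and only the two zero-point steps are compared. Stretches of bonds to hydrogen make up the modes above 2,500 cm-1; the first reaction's saddle point has one such stretch fewer than the reactant, that of the bond to hydrogen that breaks, and that stretch's zero-point energy comes off the barrier; the modes above 2,500 cm-1 put 4.3 kcal/mol between the two zero-point steps, and all other modes together take back 1.6 kcal/mol of it.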